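`C[CH:2]=[N+:7]=[N-:1].COC[CH:8]=[S:6]`

Two bonds, C2-S6 and N1-C8, have to be made in `C[CH:2]=[N+:7]=[N-:1].COC[CH:8]=[S:6]>>COC[C@H:8]1[N:1]=[N:7][C@H:2](C)[S:6]1`, and none has to be broken outright.

The step drawn here, read from left to right, is a 1,3-dipolar cycloaddition of a diazo compound to a thiocarbonyl group.

What are the two molecules on the left? One is diazoethane, `C[CH:2]=[N+:7]=[N-:1]`. Its C2 carries a methyl group and a hydrogen and is doubly bonded to N7, which bears a formal positive charge; N1, at the end of the chain, bears a formal negative charge. The other, `COC[CH:8]=[S:6]`, is a thioaldehyde. Its C8 is doubly bonded to S6 and carries a hydrogen and a methoxymethyl group.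

What stands on the right? The product, `COC[C@H:8]1[N:1]=[N:7][C@H:2](C)[S:6]1`, is a single neutral molecule with a five-membered ring of S6, C2, N7, N1 and C8. S6 is bonded to both carbons, and a double bond joins N1 and N7. C2 and C8 are both stereocentres as drawn.

What becomes of the double bonds at the carbons? C2-N7 drops to a single bond. S6-C8 drops to a single bond.

The energies are electronic, in the gas phase; the geometries come from B3LYP-D3(BJ)/def2-SVP and stay the same at both levels; reaction energies are differences between the separate, relaxed molecules of the two sides.

At M06-2X/def2-TZVP this step's reaction energy is -38.9 kcal/mol; at ωB97M-V/def2-TZVP it is -41.7 kcal/mol: a shift of -2.8 kcal/mol.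

Among the 71 steps counted for this class, the median shift is -3.3 kcal/mol, with eight of ten between -4.0 kcal/mol and -2.6 kcal/mol; this step, one of those counted, lies inside that span.

Given a further step of the class, the reaction energy at ωB97M-V/def2-TZVP is estimated as the one at M06-2X/def2-TZVP less 3.3 kcal/mol; 0.7 kcal/mol is the margin (how far that span reaches from its median); the margin tells how well the one level can stand in for the other in this class, not how accurate either is.

For this step the rule yields -38.9 kcal/mol less 3.3 kcal/mol, that is -42.2 kcal/mol; the value computed at ωB97M-V/def2-TZVP is -41.7 kcal/mol; the two values lie 0.5 kcal/mol apart, inside the margin.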